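`C[Si](C)(C)[C@H:3]1[CH:7]=[CH:6][O:2]1>>C[Si](C)(C)/[CH:3]=[CH:7]/[CH:6]=[O:2]`

`FC(F)[C@H:3]1[CH:7]=[CH:6][O:2]1>>FC(F)/[CH:3]=[CH:7]/[CH:6]=[O:2]`

One class holds both reactions shown: taken from left to right as drawn, either one is a four-electron ring opening of a 2H-oxete.

Both reactions share one core. On the left-hand side stands a four-membered ring of O2, C3, C7 and C6, with a double bond between C6 and C7. On the right-hand side stands an open chain: an aldehyde with O2 on C6, and a carbon-carbon double bond between C7 and C3. In both reactions O2-C3 breaks, so the ring is gone. C7-C3 rises to a double bond, O2-C6 rises to a double bond, and C6-C7 drops to a single bond. The one change between the two reactions is the group on C3. The trimethylsilyl member carries a trimethylsilyl group there, attached through silicon; the difluoromethyl member carries a difluoromethyl group, attached through its carbon. On each side of each reaction that group sits directly on C3, an atom whose bonds change.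

The four numbers rest on the structures optimised at B3LYP-D3(BJ)/def2-SVP, on which the harmonic frequencies are computed at the same level; one definition serves both members: right-hand side less left-hand side, taken between the reactant and the product, each at its lowest located minimum; reaction energies are ranked with their signs, the more negative being the lower, and not ranked at 1.0 kcal/mol or less apart; only the kind of energy changes; level and medium stay B3LYP-D3(BJ)/def2-SVP and the gas phase; each free energy is that of ideal gases at 1 atm and 298.15 K.

In electronic energy the reaction energy of the trimethylsilyl member is -30.5 kcal/mol and that of the difluoromethyl member -27.0 kcal/mol; the difference comes to 3.5 kcal/mol, and the lower value belongs to the trimethylsilyl member.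

In free energy, -31.7 kcal/mol is computed as the reaction energy of the trimethylsilyl member, -28.6 kcal/mol as that of the difluoromethyl member; the trimethylsilyl member's reaction energy is the lower of the two, by 3.1 kcal/mol.

Run the difluoromethyl member's reaction forwards and the trimethylsilyl member's backwards, on paper: the energy of that exchange is the difluoromethyl member's reaction energy less the trimethylsilyl member's.

The step from electronic energy to free energy changes the reaction energy of the trimethylsilyl member by -1.2 kcal/mol and that of the difluoromethyl member by -1.6 kcal/mol; the difference between the two changes by 0.4 kcal/mol, from +3.5 kcal/mol to +3.1 kcal/mol.

For this class the count runs over 368 pairs, which draw on 264 reactions: by size, reaction energies shift by 1.4 kcal/mol in the median and differences change by 0.4 kcal/mol; eight in ten differences change by no more than 0.7 kcal/mol; a lower member can be named in electronic energy in 303 pairs: in free energy the same member is lower in 290, the other in none, and the call is too close in 13; that count includes this pair.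

If the pair is a new one of this class, the difference in electronic energy is kept as the estimate in free energy, with 0.7 kcal/mol either way covering eight cases out of ten; the lower member stays the lower in 290 of 303 pairs that can be ranked; single reaction energies are shifted at least twice as much, 1.4 kcal/mol against 0.4 kcal/mol in the median; whether the harmonic treatment is right in itself, these counts do not say.

The rule, applied to this pair, misses by 0.4 kcal/mol, within the 0.7 kcal/mol allowed; the trimethylsilyl member stays the lower member, in electronic energy and in free energy.

How often such an estimate holds was counted on some computed cases of the class; for further cases it may hold less often.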